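`COC(=O)CC[C@@:3]1([O:6]C)[N:9]=[N:8]1`

The bonds that have to be broken are C3-N9 and C3-N8, in the reaction `COC(=O)CC[C@@:3]1([O:6]C)[N:9]=[N:8]1>>COC(=O)CC[C:3][O:6]C.[N:9]#[N:8]`. As drawn, from left to right, this step is a loss of dinitrogen from a diazirine to a carbene. The reactant, `COC(=O)CC[C:3]1([O:6]C)[N:9]=[N:8]1`, is one molecule holding one ring. That ring has three members, one carbon and two nitrogens, and a double bond joins the two nitrogens. Its carbon, C3, carries four bonds: one each to N9 and N8, one to O6 and one to a methylene carbon of a side chain. O6 is the oxygen of a methoxy group, so C3 is bonded to three heteroatoms in all. The side chain runs through two methylene carbons to a methyl ester group, and the carbonyl carbon of that ester is the third carbon counted along the chain from C3. C3 bears no hydrogen. The two nitrogens carry nothing beyond the ring bonds, each being bonded to C3 and to the other nitrogen. No bond has to be made between atoms that are apart in the reactant. C3-N9 and C3-N8 break in the same step, and the ring is lost. The ester group and the methylene carbons keep every bond they have as drawn. The reaction gives two molecules. N9 and N8 are the two atoms of `[N:9]#[N:8]`, dinitrogen, and N9-N8 rises to a triple bond. The other product, `C[O:6][C:3]CCC(=O)OC`, is the carbene: it is an open chain, and C3 in it now bears two bonds, to O6 and to the methylene carbon. Both barriers count from the reactant at its lowest located minimum, at B3LYP-D3(BJ)/def2-SVP in the gas phase, with geometries and harmonic frequencies of that level; in this class one molecule passes through the saddle point. Added here is the change in zero-point energy, the energy that a molecule's vibrations keep even at absolute zero. The barrier goes from 26.7 kcal/mol in electronic energy to 24.7 kcal/mol with zero-point energy: by -2.0 kcal/mol. In the 53 reactions counted for this class the median correction is -2.0 kcal/mol, four in five from -2.4 kcal/mol to -1.7 kcal/mol. Among these reactions a correction of -2.0 kcal/mol brought the electronic barrier to the one with zero-point energy, within a margin of 0.4 kcal/mol, in at least four cases in five. Here: 24.7 kcal/mol with the median correction, 24.7 kcal/mol by the calculation: 0.0 kcal/mol apart, inside the margin.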